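What happens in `N#CC[C@@H:1]1[CH:9]=[CH:3][CH2:2][N:4]=[N:8]1>>N#CC/[CH:1]=[CH:9]\[CH:3]=[CH2:2].[N:4]#[N:8]`, and how high is its barrier?

Start with the bonds. Two bonds have to break, C1-N8 and C2-N4, and no bond has to be made between atoms that were unbonded. Everything else is a change of bond order between atoms that stay joined: C1-C9 rises to a double bond, C3-C2 rises to a double bond, C9-C3 drops to a single bond, and N4-N8 rises to a triple bond.

Now walk round the reactant, `N#CC[C@@H:1]1[CH:9]=[CH:3][CH2:2][N:4]=[N:8]1`, as drawn. It is a six-membered ring. C1 is joined to C9, C9 to C3 by a double bond, C3 to C2, C2 to N4, N4 to N8 by a double bond, and N8 back to C1. C1 bears one hydrogen and the side chain, and C2 is a plain methylene carbon.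

Let us do the bookkeeping atom by atom. Once C1-N8 and C2-N4 are gone, N4 and N8 are bonded to each other alone, and they leave as dinitrogen, `N#N`. The four carbons C1, C9, C3 and C2 stay joined as an open chain. C1 and C2 have each given up a bond to nitrogen, and each finds a partner in its neighbour, C1 in C9 and C2 in C3. That leaves the diene `[CH2:2]=[CH:3]/[CH:9]=[CH:1]\CC#N`. As drawn, its double bond C1-C9 is cis, with the side chain and C3 on the same side. The cyano group and the methylene group linking it to C1 stand outside the bonds that change. One reactant goes in and two products come out, all in this single step.

No structure was relaxed in a solvent: each number there rests on single points at the gas-phase geometries and is set against the gas phase; energies are electronic, at B3LYP-D3(BJ)/def2-SVP, the barrier counted from the minimum at the reactant end of the path; 0.5 kcal/mol or less counts as about the same. The calculation finds for this step a barrier of 12.8 kcal/mol in the gas phase. For acetonitrile, the conductor-like model raises the barrier by 1.9 kcal/mol; SMD raises it by 2.6 kcal/mol. For toluene, the conductor-like model raises the barrier by 1.1 kcal/mol; SMD raises it by 1.5 kcal/mol. Acetonitrile leaves the barrier 0.8 kcal/mol above where toluene leaves it, both in the conductor-like model. The reactant as drawn holds one carbon-carbon double bond and one nitrogen-nitrogen double bond, at C9-C3 and N4-N8. The charges are IAO charges. The labelled atoms are C1, C9, C3, C2, N4 and N8, the atoms of the ring as drawn; at them C1-N8 and C2-N4 break, C1-C9 and C3-C2 rise to double bonds, N4-N8 rises to a triple bond and C9-C3 drops to a single bond. Signs aside, the labelled atoms bear about as much charge at the transition state as at the reactant end of the path. In every 100 steps computed alike whose labelled atoms bear about as much charge, signs aside, at the transition state, acetonitrile in the conductor-like model lowers the barrier in 51, raises it in 16 and leaves it about the same in 33: this step belongs to the 16 with the higher barrier; in SMD acetonitrile raises this step's barrier.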